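The groups on and next to the reacting atoms can be read directly from the reaction as drawn, `C=C[C:6]([CH:7]=[CH2:1])=[O:4].C1C[CH:2]=[CH:3]1>>C=C[C:6]1=[CH:7][CH2:1][C@H:3]2CC[C@H:2]2[O:4]1`. The step drawn here, read from left to right, is a hetero-Diels-Alder reaction of a heterodiene with an alkene. The molecule `C=C[C:6](=[O:4])[CH:7]=[CH2:1]` is divinyl ketone: a carbonyl group, C6-O4, with a vinyl group on each side of C6. One vinyl group belongs to the reacting atoms, with C7 bonded to C6 and the methylene end C1 bonded to C7. The other vinyl group stands on C6 outside the reacting atoms, and it is still there, unchanged, in the product. The heterodiene is thus the chain O4, C6, C7, C1, with oxygen at one end and a methylene carbon at the other. The alkene `[CH:2]1=[CH:3]CC1` is cyclobutene. Its double bond, C3-C2, lies in a four-membered ring, and each of its two carbons bears one hydrogen and one ring methylene group. Those two methylene groups are bonded to each other and close the ring, and neither alkene carbon carries any further substituent. Two bonds form in this step: C1-C3 forms between the methylene end and one alkene carbon, and O4-C2 forms between the carbonyl oxygen and the other. C3-C2 drops to a single bond, C1-C7 drops to a single bond, C6-O4 drops to a single bond, and C7-C6 rises to a double bond. At the saddle point the reacting atoms form a ring of six atoms, and the transition state is exo. The product `C=C[C:6]1=[CH:7][CH2:1][C@H:3]2CC[C@H:2]2[O:4]1` contains a new six-membered ring with oxygen in it, fused to the four-membered ring, and C6 now bears the ring oxygen and the remaining vinyl group. Counted from the separated molecules: electronic energies, gas phase, geometries from B3LYP-D3(BJ)/def2-SVP throughout. This step's barrier is 12.9 kcal/mol at B3LYP-D3(BJ)/def2-SVP and 19.5 kcal/mol at ωB97M-V/def2-TZVP: it moves by +6.6 kcal/mol. In its class, 153 steps computed alike, the same change comes to +7.1 kcal/mol in the median and to between +6.2 kcal/mol and +8.0 kcal/mol in eight of ten: this step lies inside that span. What to allow for on a next step of this class computed alike: 0.9 kcal/mol around the barrier at B3LYP-D3(BJ)/def2-SVP with the class's median added, as in eight of ten or more of these steps. On this step itself 12.9 kcal/mol with the median added gives 20.0 kcal/mol, 0.5 kcal/mol from the 19.5 kcal/mol at ωB97M-V/def2-TZVP: within that allowance.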